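`[Cu:2]<-1([B:3]2OCCO2)(<-[C:5]2(=[CH2:4]1)C(C)(Oc1ncn(c(=O)c21)CCCn1cncc1)C)<-[C:1]1N(C=CN1c1c(C)cccc1C)c1c(C)cccc1C`

Copper Cu2 carries a carbene through C1, a boron B3 and an alkene, C5-C4, and the whole step is drawn here: `[Cu:2]<-1([B:3]2OCCO2)(<-[C:5]2(=[CH2:4]1)C(C)(Oc1ncn(c(=O)c21)CCCn1cncc1)C)<-[C:1]1N(C=CN1c1c(C)cccc1C)c1c(C)cccc1C>>[Cu:2](<-[C:1]1N(C=CN1c1c(C)cccc1C)c1c(cccc1C)C)[C@@:5]1([CH2:4][B:3]2OCCO2)C(C)(C)Oc2ncn(CCCn3ccnc3)c(=O)c12`. The ligands on Cu2 at the start include a dixylyl imidazolylidene carbene and a boryl group. The boron belongs to a dioxaborolane ring, and the alkene is held side-on through its carbons C5 and C4. C4 is a terminal methylene. C5 is a member of a dihydrofuran ring, where it is bonded to a gem-dimethyl carbon and to a carbon shared with a fused pyrimidinone. The ring oxygen links the gem-dimethyl carbon to that pyrimidinone, whose nitrogen carries an imidazolylpropyl chain.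

The step is the shift of a boryl group from copper to the end carbon of a bound alkene. By the drawing, C4-B3 forms, and Cu2-B3 and Cu2-C4 break. In the end drawing, Cu2 holds C1 and C5, and C5 has become a stereocentre bearing the borylmethyl group. The neural network potential OrbMol v2 supplied both energies and geometries; OrbMol v2 imitates ωB97M-V/def2-TZVPD, and a small network taught at this level on like steps corrected geometries and energies alike.

The drawing leaves several matters open. Does the boron have another carbon to go to? The drawing names C4 as the receiving carbon. The direction of addition was fixed by the drawing and not chosen by the calculation, and the direction that puts Cu2 on C4 is not covered here. Does the imidazole at the end of the chain enter the story? No other reactive group of the molecule was tried. Which spin state does the complex carry? All three points were computed with paired spins, as a singlet.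

Which of the metal's contacts with the moving atoms gives way first? In the starting form Cu2-B3 is 2.03 Å, at the top of the barrier 2.06 Å. In the starting form Cu2-C4 is 1.99 Å, at the top of the barrier 1.99 Å, in the final form 2.99 Å. What becomes of the link between the alkene carbons? C5-C4 passes from 1.40 Å through 1.49 Å at the top of the barrier to 1.55 Å. Does the metal stay on C5 along the way? Cu2-C5 comes to 2.01 Å at the top of the barrier, against 2.11 Å in the starting form and 1.97 Å in the final form. Does the carbene stay on the metal? Cu2-C1 is 1.90 Å at the top of the barrier, against 1.96 Å in the starting form and 1.92 Å in the final form. How long is the new bond between carbon and boron? In the final form C4-B3 stands at 1.56 Å. The saddle-point length of C4-B3 is left out, as the method fixes it less well.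

What does the step cost, and what does it return? Gas-phase electronic energy is meant, counted from the starting minimum. The path from start to end passes over a barrier that comes to 9.0 kcal/mol. The path was followed from a single starting conformer. The end lies 21.6 kcal/mol below the start. Zero-point energy is left out of the electronic energies.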